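`C/[CH:5]=[CH:1]\Cl.C[C:10](=[O:8])[O:4][OH:2]>>C[C@H:5]1[C@@H:1](Cl)[O:2]1.C[C:10]([OH:8])=[O:4]`

`CO/[CH:1]=[CH:5]\C.C[C:10](=[O:8])[O:4][OH:2]>>CO[C@@H:1]1[C@H:5](C)[O:2]1.C[C:10]([OH:8])=[O:4]`

The two reactions shown share their class: either one, taken from left to right as drawn, is an epoxidation of an alkene by a peracid (the Prilezhaev reaction).

The chloro member and the methoxy member have the same partner on the left-hand side: the peracid, in which C10 carries a double bond to O8 and a single bond to O4, and O4 is joined through O2 to H2. The other molecule on that side is, in each member, an alkene with C1 and C5 as its doubly bonded carbons. On the right-hand side of each stand two molecules: an epoxide, a three-membered ring of C1, C5 and O2, and a carboxylic acid holding C10, O4, O8 and H2. Three bonds are new on the right-hand side: C5-O2, C1-O2 and H2-O8. Two are gone: O2-H2 and O2-O4. C5-C1 drops to a single bond, C10-O8 drops to a single bond, and O4-C10 rises to a double bond. One group is changed from one member to the other: the chloro member has a chlorine atom where the methoxy member has a methoxy group, bound through its oxygen. On the left-hand side that group sits on C1, a carbon of the double bond and directly on an atom whose bonds change. On the right-hand side it sits on the same atom, C1, now a ring carbon bonded to O2 and next to C5.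

The level B3LYP-D3(BJ)/def2-SVP and electronic energy are common to the four reaction energies; lower means more negative or less positive, and a lower member is named only where the two differ by more than 1.0 kcal/mol; the same structures, those optimised in the gas phase, are used in both media; either member's reaction energy is a difference between the separate, relaxed molecules of the two sides: right-hand side less left-hand side. In the gas phase the chloro member shows a reaction energy of -48.9 kcal/mol, the methoxy member one of -52.1 kcal/mol: the methoxy member is lower in reaction energy by 3.2 kcal/mol. The reaction energies in a conductor-like polarizable continuum model of acetonitrile are -51.2 kcal/mol (the chloro member) and -54.1 kcal/mol (the methoxy member); the two differ by 2.9 kcal/mol, with the methoxy member the lower. On paper, the methoxy member's reaction forwards and the chloro member's backwards add up to an exchange, whose energy is the methoxy member's reaction energy less the chloro member's. The chloro member's reaction energy shifts by -2.3 kcal/mol between the gas phase and the conductor-like model of acetonitrile; the methoxy member's shifts by -2.0 kcal/mol: the difference goes from -3.2 kcal/mol to -2.9 kcal/mol, a change of 0.3 kcal/mol. From 412 reactions of this class 570 pairs were formed and counted: signs aside, the median is 2.7 kcal/mol for a reaction energy's shift and 0.3 kcal/mol for a difference's change, and 0.8 kcal/mol bounds the change in eight pairs out of ten; of 314 pairs with a lower member in the gas phase, that member is still the lower in the conductor-like model of acetonitrile in 288, the other one in none, and the call is too close in 26; this pair is part of that count. For a pair of the class that was not counted, take the difference as it stands in the gas phase and use that value in the conductor-like model of acetonitrile: eight pairs out of ten stay within 0.8 kcal/mol; the ranking is kept in 288 of 314 ranked pairs; for a single reaction energy the median shift is 2.7 kcal/mol, two times the difference's 0.3 kcal/mol or more; the accuracy of the continuum model is not what these counts test. The rule, applied to this pair, misses by 0.3 kcal/mol, within the 0.8 kcal/mol allowed; in the gas phase as in the conductor-like model of acetonitrile, the lower reaction energy belongs to the methoxy member.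

How often such an estimate holds was counted on some computed cases of the class; for further cases it may hold less often.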